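The forecaster pictured a bridged bicyclic lactone splitting apart on seeing `O=[C:2]1[C@H:4]2[C@@H](c3ccco3)C[C@H:9]([CH:1]=[CH:5]2)[O:7]1>>O=[C:2]=[O:7].c1coc([C@H]2C[CH:9]=[CH:1][CH:5]=[CH:4]2)c1`. The step drawn here, read from left to right, is a retro-Diels-Alder loss of carbon dioxide from the bicyclic adduct of a 2-pyrone and an alkene.

What do the drawn structures demand? The reactant holds an ester bridge, C2 and O7, between the bridgeheads C4 and C9, and an alkene between C1 and C5. The saturated carbon with the furyl group is bonded to C4, and a methylene carbon joins it to C9. C2 and O7 leave as carbon dioxide, and the remaining carbons form a diene ring that keeps the furyl group. C4-C2 breaks and C9-O7 breaks. C5-C1 drops to a single bond, C4-C5 and C1-C9 rise to double bonds, and O7-C2 rises to a double bond.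

Which of the two breaking bonds should stretch the further? The forecaster argued that the two would not be equivalent. It reasoned that allylic character developing at C4 would help C4-C2 to break. It thought that the carbonyl carbon C2 would be ready to become linear. The forecaster judged C9-O7 the stronger bond, and it reasoned that the ester oxygen would make that bond lag. C4-C2 should be stretched considerably further than C9-O7 at the saddle point, and C9-O7 should stay modestly past its normal length.

Where on the path should the saddle point lie? The forecaster reasoned that stable carbon dioxide and a new conjugated diene would make the step about even or mildly downhill, and it concluded that the transition state would be central.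

How high should the barrier be? The forecaster reasoned that this loss of carbon dioxide would need heating but run cleanly, and it reasoned from that to its barrier.

Now the computed structures, and C4-C2 comes up for inspection. The path opens with C4-C2 at 1.53 Å at the reactant end of the path and reaches C4-C2 at 1.79 Å at the transition state. The forecast of 2.32 Å for C4-C2 turned out 0.53 Å too long.

And C9-O7? The optimised geometries have C9-O7 at 1.45 Å at the reactant end of the path, then C9-O7 at 2.19 Å at the transition state. The forecast of 2.02 Å for C9-O7 turned out 0.17 Å too short.

Lengths alone leave the electrons unread. Bond orders are Wiberg bond orders in the IAO basis and charges are IAO charges, at B3LYP-D3(BJ)/def2-SVP. How far, then, has each breaking bond come? The saddle point carries a C4-C2 bond order of 0.59 at the transition state and a C9-O7 bond order of 0.27. C4-C2 has covered 37% of the way to its product bond order, and C9-O7 has covered 70% of the way to its product bond order. On average the two breaking bonds stand at 54% of their change in bond order. The blind forecast that the transition state would be central holds: the saddle point is central.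

What of the bonds that stay in place? The ring at the saddle point shows a C4-C5 bond order of 1.27 at the transition state and a C1-C9 bond order of 1.43, beside a C5-C1 bond order of 1.45. The departing carbon dioxide has an O7-C2 bond order of 1.51.

In what sequence do the bonds change? Along the path the bonds change in one stage, and along the path C9-O7 changes before C4-C2.

What happens to the charges on the departing atoms? The oxygen O7 carries -0.34 e on O7 at the reactant end of the path, then -0.44 e on O7 at the transition state. Its partner C2 carries 0.51 e on C2 at the reactant end of the path, then 0.53 e on C2 at the transition state.

What remains is the energy. Energies are given in electronic energy at ωB97M-V/def2-TZVP//B3LYP-D3(BJ)/def2-SVP in the gas phase and a barrier is counted from the minimum at the reactant end of the path, unless something else is named. The loss of carbon dioxide comes with a -6.1 kcal/mol reaction energy at ωB97M-V/def2-TZVP//B3LYP-D3(BJ)/def2-SVP in the gas phase, in electronic energy, between the minima at the two ends of the path. How high is the climb on the way there? On the geometries optimised at B3LYP-D3(BJ)/def2-SVP, the saddle point's and those of the minima on both sides, the barrier in electronic energy above the minimum at the reactant end of the path in the gas phase comes to 32.2 kcal/mol at B3LYP-D3(BJ)/def2-SVP, 41.5 kcal/mol at M06-2X/6-31G(d), 35.9 kcal/mol at PBE0-D3(BJ)/def2-TZVP, 39.3 kcal/mol at ωB97X-D/def2-SVP and 39.1 kcal/mol at ωB97M-V/def2-TZVP. The blind forecast of 33.0 kcal/mol for the barrier in electronic energy above the minimum at the reactant end of the path at ωB97M-V/def2-TZVP//B3LYP-D3(BJ)/def2-SVP in the gas phase turned out 6.1 kcal/mol too low.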